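Faced with `C[C:8](C(F)(F)F)=[CH2:1].Fc1cc(F)cc([C:10](=[O:2])[O:3][OH:7])c1>>C[C@:8]1(C(F)(F)F)[CH2:1][O:7]1.Fc1cc(F)cc([C:10]([OH:2])=[O:3])c1`, the forecaster thought of a single passage of O7 onto C1 and C8. As drawn, from left to right, this step is an epoxidation of an alkene by a peracid (the Prilezhaev reaction). Partner A is `[CH2:1]=[C:8](C)C(F)(F)F`, which bears C1 and C8, and partner B is `[O:2]=[C:10]([O:3][OH:7])c1cc(F)cc(F)c1`, which bears O2, O3, H7, O7 and C10. In partner A, C8 bears a methyl group and a trifluoromethyl group and is doubly bonded to the methylene end C1. In partner B, C10 carries the ring with its two fluorine atoms, the carbonyl oxygen O2 and the peroxide chain, in which O3 is joined to O7 and O7 to H7. Three bonds must form, C1-O7, C8-O7 and H7-O2, and two must break, O7-H7 and O7-O3.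

What would the height of the climb depend on? The forecaster reasoned that the barrier would reflect how willingly the alkene gives its pi electrons into the weak peroxide bond. The trifluoromethyl group on C8 should pull electron density out of the double bond, and the methyl group should compensate only partly. The two fluorine atoms on the ring should make partner B more electrophilic. From these effects the forecaster inferred a figure for the barrier. What should the transition state look like? The forecaster reasoned that O7 would have to come close to the alkene before enough charge had moved. The peroxide bond should be well stretched by then. The forecaster assigned one length to C1-O7 and another to O7-O3. The forecaster concluded that these two lengths would describe a central transition state.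

Each of these claims can be tested, and the geometry is the place to begin. Where does O7 stand relative to the methylene end? The optimised structure has C1-O7 at 2.03 Å at the transition state. The forecast of 2.02 Å for C1-O7 turned out 0.01 Å too short, which counts as a hit. For comparison, the finished ring has C1-O7 at 1.43 Å at the product end of the path. Does the other carbon match that distance? C1-O7 at the transition state, 2.03 Å, and C8-O7, 2.06 Å, are about the same. What has to be known next is the state of the peroxide bond. It begins with O7-O3 at 1.42 Å at the reactant end of the path, and the path carries it to O7-O3 at 1.84 Å at the transition state. The forecast of 1.88 Å for O7-O3 turned out 0.04 Å too long, which counts as a hit. And what of the hydrogen? The bond that H7 must leave starts as O7-H7 at 0.99 Å at the reactant end of the path, then stands as O7-H7 at 1.02 Å at the transition state. H7-O2 at the transition state, 1.57 Å, is longer than O7-H7, 1.02 Å.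

Distances alone settle little, and a sceptic wants a second measure beside them. The bond orders are of Wiberg's kind, in the IAO basis and the charges are IAO charges, at B3LYP-D3(BJ)/def2-SVP. Take the two new links to O7 in the ring. The bond order of C1-O7 at the transition state, 0.34, and that of C8-O7, 0.30, are about the same. Now the two bonds that must break. The bond order of O7-H7 at the transition state, 0.69, is larger than that of O7-O3, 0.51. How far has each bond come on its own way from one end of the path to the other? For the ring bonds, C1-O7 has covered 37% of the way to its product bond order at the transition state, and C8-O7 has covered 33% of the way to its product bond order. For the peroxide bond, O7-O3 has covered 48% of the way to its product bond order. The two bonds around the moving hydrogen remain to be checked: H7-O2 has covered 15% of the way to its product bond order, and O7-H7 has covered 13% of the way to its product bond order. The structure carries a synchronicity of 0.74 at the transition state. The several forming and breaking bonds have made 29% of their change in bond order on average at the transition state. The blind forecast that the transition state would be central does not hold: the transition state is early.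

How much charge crosses between the two molecules at that point? Partner A has given up 0.32 e of charge at the transition state, and partner B has taken up 0.32 e of charge at the transition state. Where does it land? O3 carries a charge of -0.15 e on O3 at the reactant end of the path and then a charge of -0.34 e on O3 at the transition state.

The height is the last question, and its terms must be fixed before any figure means anything. Energies are given in enthalpy at ωB97M-V/def2-TZVP//B3LYP-D3(BJ)/def2-SVP in the gas phase and a barrier is counted from the separated molecules, unless something else is named. Which pair of frontier orbitals lies closer? The gap from the HOMO of partner A to the LUMO of partner B at B3LYP-D3(BJ)/def2-SVP, 5.5 eV, is smaller than the gap from the HOMO of partner B to the LUMO of partner A at B3LYP-D3(BJ)/def2-SVP, 7.0 eV. What does the climb cost each molecule, and what comes back once they meet? The 1.8 kcal/mol of electronic energy to distort partner A, the 28.2 kcal/mol of electronic energy to distort partner B and the electronic interaction energy of -16.2 kcal/mol between them add up to the barrier of 13.8 kcal/mol in electronic energy above the separated molecules at B3LYP-D3(BJ)/def2-SVP in the gas phase. How much energy does the whole step deliver? The calculation has a reaction energy that comes to -50.0 kcal/mol in enthalpy between the separate, relaxed molecules of the two sides at ωB97M-V/def2-TZVP//B3LYP-D3(BJ)/def2-SVP in the gas phase. Does a continuum medium shift the climb? The barrier, counted from the separated molecules, falls by 1.6 kcal/mol on the way from the gas phase into the SMD (solvation model based on density) continuum model of acetonitrile, at B3LYP-D3(BJ)/def2-SVP, in electronic energy. The second medium deserves the same check. The barrier, counted from the separated molecules, moves by 0.3 kcal/mol on the way from the gas phase into the SMD (solvation model based on density) continuum model of toluene, at B3LYP-D3(BJ)/def2-SVP, in electronic energy: the two values count as about the same. How much hangs on the method? One set of structures, the saddle point and the minima on both sides as optimised at B3LYP-D3(BJ)/def2-SVP, gives a barrier in enthalpy above the separated molecules in the gas phase of 13.4 kcal/mol at B3LYP-D3(BJ)/def2-SVP, 16.3 kcal/mol at B3LYP/6-31G(d), 26.8 kcal/mol at M06-2X/6-311+G(d,p), 25.9 kcal/mol at M06-2X/6-31G(d) and 24.4 kcal/mol at ωB97M-V/def2-TZVP. The blind forecast of 21.0 kcal/mol for the barrier in enthalpy above the separated molecules at ωB97M-V/def2-TZVP//B3LYP-D3(BJ)/def2-SVP in the gas phase turned out 3.4 kcal/mol too low.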